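`CC(C)(C)/[C:2]([C:5](C)=[O:3])=[C:4](\C)[CH3:1]`

The question is which bonds change in this step and what margin to keep on a further step of its class. A tert-butyl group sits on C2, a methyl group sits on C5, and two methyl groups sit on C4, one of them being C1 with its hydrogen H1, in the reaction `CC(C)(C)/[C:2]([C:5](C)=[O:3])=[C:4](\C)[CH3:1]>>CC(C)(C)/[C:2](=[C:5](\C)[OH:3])[C:4](C)=[CH2:1]`. As drawn, from left to right, this step is a [1,5] sigmatropic shift of hydrogen from a methyl group, cis to the carbonyl group, to the oxygen of an enone or enal, giving a dienol. The left side is a ketone: C5 is the carbonyl carbon with O3 as its oxygen, and C5 is joined to C2, one end of the carbon-carbon double bond C4-C2. Neither C2 nor C4 carries a hydrogen, and C1 carries three, H1 among them. The right side is an isomer of that ketone, an enol with its hydroxyl group on C5 and a terminal methylene group at C1, and its carbons C1, C4, C2 and C5 form a chain of two double bonds joined by a single bond. New on the product side is H1-O3, and H1-C1 is gone: H1 passes from C1 to O3. C1-C4 rises to a double bond, and C2-C5 rises to a double bond. C4-C2 drops to a single bond, and C5-O3 drops to a single bond. The comparison is of electronic energies in the gas phase; both levels are run on one set of geometries, from B3LYP-D3(BJ)/def2-SVP; each reaction energy is taken between the reactant and the product, each at its lowest located minimum. For this step the calculation gives a reaction energy of 7.6 kcal/mol at M06-2X/def2-TZVP and of 9.0 kcal/mol at ωB97M-V/def2-TZVP, a shift of +1.4 kcal/mol. Among the 153 steps counted for this class, shifts run from +1.5 kcal/mol to +2.0 kcal/mol in eight cases of ten, with a median of +1.8 kcal/mol; among those counted, this step lies under that span. Given a further step of the class, the reaction energy at ωB97M-V/def2-TZVP is estimated as the one at M06-2X/def2-TZVP plus 1.8 kcal/mol; 0.3 kcal/mol is the margin, as far as that span reaches from the median; such a margin covers the move from one level to the other and says nothing of the error left at the second. Worked on this step, 7.6 kcal/mol plus 1.8 kcal/mol makes 9.4 kcal/mol, where ωB97M-V/def2-TZVP gives 9.0 kcal/mol, a gap of 0.4 kcal/mol, outside the margin.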